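Take nothing on trust; begin with what is drawn. The reaction as drawn is `C/[N+:4]([O-:5])=[CH:2]/C1CC1.COC[C:3]#[C:7]C>>COC[C:3]1=[C:7](C)[O:5][N:4](C)[C@@H:2]1C1CC1`. In the left-hand molecule C2 carries one hydrogen and a cyclopropyl group, and it is double-bonded to N4. N4 carries a methyl group and O5; the formal positive charge stands on N4, the formal negative charge on O5. In the other molecule C3 and C7 share a triple bond. C3 carries a methoxymethyl group and C7 carries a methyl group. The step drawn here, read from left to right, is a 1,3-dipolar cycloaddition of a nitrone to an alkyne.

Two bonds form, C2-C3 and O5-C7. C2-N4 drops to a single bond. C3-C7 is triple on the left of the arrow and double on the right. The drawn product holds a five-membered ring. Each group stays where it was: the methoxymethyl group on C3, the methyl group on C7, the cyclopropyl group on C2, the other methyl group on N4.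

Energies and distances lie outside the drawing, and a sceptic asks for both. In all that comes, the level is B3LYP-D3(BJ)/def2-SVP in the gas phase, the energies are given in electronic energy and a barrier is counted from the complex of the two partners, unless something else is named. In the same way, charges are IAO charges and bond orders are Wiberg bond orders in the IAO basis.

At the transition state C2, C3, C7, O5 and N4 form a ring of five atoms. Where along the path does that ring stand? The transition state lies at 41% of the stretch of the path in which the bonds change. How far have the forming bonds C2-C3 and O5-C7 come there? At the transition state the two forming bonds stand, on average, at 31% of their change in bond order; under 40% counts as early and over 60% as late, so it is early; the per cent of the stretch measures something else, the place on the way. How high does that transition state stand? The computed path has a barrier of 17.3 kcal/mol in electronic energy above the complex of the two partners at B3LYP-D3(BJ)/def2-SVP in the gas phase, and right beside it stands a barrier of 19.0 kcal/mol in electronic energy above the complex of the two partners at ωB97M-V/def2-TZVP//B3LYP-D3(BJ)/def2-SVP in the gas phase.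

Past the transition state, what do C2-C3 and O5-C7 measure? Once 50% of the stretch of the path in which the bonds change lies behind, the electronic energy at B3LYP-D3(BJ)/def2-SVP in the gas phase has come to 16.1 kcal/mol above the complex of the two partners; C2-C3 measures 2.10 Å (bond order 0.44), O5-C7 measures 2.01 Å (0.42). Then what of the same two bonds, C2-C3 and O5-C7, toward the close of the stretch in which they change? Once 98% of that stretch lies behind, the energy has come to -27.6 kcal/mol; C2-C3 measures 1.56 Å (bond order 0.94), O5-C7 measures 1.43 Å (0.98). Is that all? From the point at 98% of that stretch the energy has 12.6 kcal/mol yet to fall to the minimum at the product end of the path. The calculation gives a reaction energy of -40.2 kcal/mol in electronic energy between the minima at the two ends of the path at B3LYP-D3(BJ)/def2-SVP in the gas phase.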